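`Cl[C:2]1=[CH:9]C[CH:8]=[CH:6]1.Fc1cccc([CH:7]=[O:4])c1`

Let us start at the whiteboard with the ring of six reacting atoms at the saddle point, C9, C2, C6, C8, O4 and C7, and with the step that it belongs to: `Cl[C:2]1=[CH:9]C[CH:8]=[CH:6]1.Fc1cccc([CH:7]=[O:4])c1>>Fc1cccc([C@@H:7]2[C@@H:9]3C[C@@H:8]([CH:6]=[C:2]3Cl)[O:4]2)c1`.

As drawn, from left to right, this step is a hetero-Diels-Alder reaction of a diene with a heterodienophile.

We read the partners off the drawing. The diene `Cl[C:2]1=[CH:9]C[CH:8]=[CH:6]1` is a five-membered ring with a methylene carbon between C9 and C8, the two ends of the diene, and chlorine stands on C2. The partner `[O:4]=[CH:7]c1cccc(F)c1` brings its carbonyl group, C7 and O4, and a fluorine on the aromatic ring. Two bonds form, C9-C7 and C8-O4. C2-C6 rises to a double bond. C9-C2 and C6-C8 drop to single bonds, and C7-O4 drops to a single bond as well. As for its shape, the saddle point is exo.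

We locate the saddle point and the minima on both sides at B3LYP-D3(BJ)/def2-SVP, the level of the geometry. Every other level here is a single point on those structures. So we have questions to put to them. How high is this saddle point? How far apart do the levels put its barrier? And what reaction energy belongs to the step?

The setting, unless another is named: electronic energy, B3LYP-D3(BJ)/def2-SVP, the gas phase, with a barrier measured from the separated molecules.

Let us take the shifts before the barriers themselves, and change the functional to begin with: from B3LYP-D3(BJ)/def2-SVP to PBE0-D3(BJ)/def2-SVP//B3LYP-D3(BJ)/def2-SVP the barrier, counted from the separated molecules, falls by 3.5 kcal/mol; both barriers are in electronic energy in the gas phase. Now we change the basis set as well: from B3LYP-D3(BJ)/def2-SVP to PBE0-D3(BJ)/def2-TZVP//B3LYP-D3(BJ)/def2-SVP the barrier, counted from the separated molecules, moves by 0.6 kcal/mol: the two values count as about the same; both barriers are in electronic energy in the gas phase.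

Now for the barriers, in the same order of levels: one set of structures, the saddle point and the minima on both sides as optimised at B3LYP-D3(BJ)/def2-SVP, gives a barrier in electronic energy above the separated molecules in the gas phase of 16.5 kcal/mol at B3LYP-D3(BJ)/def2-SVP, 13.0 kcal/mol at PBE0-D3(BJ)/def2-SVP and 15.9 kcal/mol at PBE0-D3(BJ)/def2-TZVP.

Let us turn to the two ends of the step. Where the structures were optimised, we have a -7.4 kcal/mol reaction energy at B3LYP-D3(BJ)/def2-SVP in the gas phase, in electronic energy, between the separate, relaxed molecules of the two sides. The single point with the same basis set gives a -16.2 kcal/mol reaction energy at PBE0-D3(BJ)/def2-SVP//B3LYP-D3(BJ)/def2-SVP in the gas phase, in electronic energy, between the separate, relaxed molecules of the two sides. The remaining single point gives a -11.9 kcal/mol reaction energy at PBE0-D3(BJ)/def2-TZVP//B3LYP-D3(BJ)/def2-SVP in the gas phase, in electronic energy, between the separate, relaxed molecules of the two sides.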